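Let us put on the board what the forecaster could see: the two drawn structures, the list of bonds that change, and the method. It saw no geometry of the saddle point and no energy.

The reactant is `[H]/N=[CH:6]\[C:2](C)(C)[CH:5]=[O:9]` and the product is `[H]/N=[CH:6]\[O:9][CH:5]=[C:2](C)C`. In the reactant the imine carbon C6 is bonded to C2, the carbon with two methyl groups, and C2 also holds the aldehyde carbon C5 with its oxygen O9. In the product C6 is bonded to O9. C2-C6 breaks and C6-O9 forms. C2-C5 rises to a double bond, and C5-O9 drops to a single bond. The four reacting atoms C2, C6, O9 and C5 make a ring of four at the transition state.

Now the reasoning from the structures alone. The forecaster pictured one rearrangement in a small ring, in which C6 would have to keep partial contact with both C2 and O9. It reasoned that such a four-membered arrangement should be costly. The forecaster thought that the imine group on the migrating carbon could soften that cost somewhat, and it thought that the two methyl groups on C2 should help to loosen the breaking bond. The forecaster judged that the contact between the imine carbon and the carbonyl oxygen should be comparatively comfortable. It expected the two sides to lie close in energy, so the transition state was expected to be central. Both partial bonds were expected to be long, and the breaking bond was expected to be the longer of the two.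

We turn to the calculation, geometry first. The saddle point shows lengths of 1.89 Å for C6-O9 and 2.21 Å for C2-C6 at the transition state. How far has each bond changed there? A word on the measure: the charges are IAO charges and the bond orders are of Wiberg's kind, in the IAO basis, at B3LYP-D3(BJ)/def2-SVP on the data set's geometries. The calculation gives a C6-O9 bond order of 0.42 at the transition state and a C2-C6 bond order of 0.32. On the share of change: C6-O9 has made 39% of its change in bond order, and C2-C6 has made 66% of its change in bond order. At the transition state, C2-C6 is further along than C6-O9. For the pair of them, on average the two forming and breaking bonds stand at 53% of their change in bond order at the transition state. The other two ring bonds come out with a C2-C5 bond order of 1.35 and a C5-O9 bond order of 1.42.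

Next we need energies, and a convention for them: unless something else is named, an energy here is an electronic energy at B3LYP-D3/TZVP in the gas phase, and a barrier is counted from the reactant as the data set optimised it on its own. The energies are the RGD1 data set's own, at B3LYP-D3/TZVP; the set assigned the saddle point to this reaction with a trained classifier and reports no path followed from it at a DFT level; bond orders and charges are ours, at B3LYP-D3(BJ)/def2-SVP on the data set's geometries. For the forward direction the calculation gives a barrier of 62.9 kcal/mol in electronic energy at B3LYP-D3/TZVP in the gas phase (above the reactant as the data set optimised it on its own). Between the two sides it gives a reaction energy of 4.4 kcal/mol in electronic energy at B3LYP-D3/TZVP in the gas phase (between the molecules of the two sides, each as the data set optimised it on its own). At this level the calculation puts the reaction somewhat further uphill than the guess of two sides close in energy suggested. For the way back it gives a reverse barrier of 58.5 kcal/mol in electronic energy at B3LYP-D3/TZVP in the gas phase (above the product as the data set optimised it on its own).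

Now we go down the board guess by guess. On the forming bond: the blind forecast of 1.95 Å for C6-O9 at the transition state came out 0.06 Å too long, which counts as a hit. On the breaking bond: the forecast of 2.05 Å for C2-C6 came out 0.16 Å too short. On the position of the saddle point: the blind forecast that the transition state would be central holds: this is a central transition state. On the height: the blind forecast of 42.0 kcal/mol for the barrier in electronic energy at B3LYP-D3/TZVP in the gas phase (above the reactant as the data set optimised it on its own) came out 20.9 kcal/mol too low.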